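The step `C[C:4]#[N+:6][C-:2](C1CCC1)[C:5](C)=[O:3]>>C[c:4]1[n:6][c:2](C2CCC2)[c:5](C)[o:3]1` has one bond to make, C4-O3, and none to break as drawn. Around that new bond the others change. C5-O3 drops to a single bond, and C2-C5 gains double-bond character. C4-N6, drawn as a triple bond on the left, stands inside the ring on the right.

The step drawn here, read from left to right, is a ring closure of a C-acyl nitrile ylide to an oxazole.

What do the structures require of the atoms? In `C[C:4]#[N+:6][C-:2]([C:5](C)=[O:3])C1CCC1` the chain runs from C4 through N6 and C2 to C5, and O3 is the carbonyl oxygen on C5. N6 bears a formal positive charge and C2 a formal negative one. C2 also carries the cyclobutane ring, while C4 and C5 each carry a methyl group. Joining O3 to C4 closes the chain into a ring of five atoms, and `Cc1nc(C2CCC2)c(C)o1` has no formal charges left.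

How high is the barrier to this closure? The saddle point and the minima on both sides were optimised at B3LYP-D3(BJ)/def2-SVP, and each further level here is a single point on those geometries. What follows is electronic energy at B3LYP-D3(BJ)/def2-SVP in the gas phase wherever nothing else is named, with each barrier counted from the reactant at its lowest located minimum. The closure of the ring comes with a 4.1 kcal/mol barrier in electronic energy above the reactant at its lowest located minimum at B3LYP-D3(BJ)/def2-SVP in the gas phase.

And what does the whole step release? The two relaxed minima are separated by a reaction energy of -42.2 kcal/mol in electronic energy between the separate, relaxed molecules of the two sides at B3LYP-D3(BJ)/def2-SVP in the gas phase.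

Two questions remain open. What does the barrier come to at each further level, and how large is the shift from the geometry's own level?

The next level to try is B3LYP/def2-SVP, on the same structures. Here the closure has a 4.2 kcal/mol barrier in electronic energy above the reactant at its lowest located minimum at B3LYP/def2-SVP//B3LYP-D3(BJ)/def2-SVP in the gas phase. For the step as a whole, the calculation yields a reaction energy of -42.8 kcal/mol in electronic energy between the separate, relaxed molecules of the two sides at B3LYP/def2-SVP//B3LYP-D3(BJ)/def2-SVP in the gas phase. As for the shift, going from B3LYP-D3(BJ)/def2-SVP to B3LYP/def2-SVP//B3LYP-D3(BJ)/def2-SVP, in electronic energy in the gas phase, moves the barrier, counted from the reactant at its lowest located minimum, by 0.1 kcal/mol, which counts as about the same.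

One further single point remains. For the closure of the ring, it gives a 3.8 kcal/mol barrier in electronic energy above the reactant at its lowest located minimum at PBE0-D3(BJ)/def2-SVP//B3LYP-D3(BJ)/def2-SVP in the gas phase. Between the two ends of the step stands a reaction energy of -48.5 kcal/mol in electronic energy between the separate, relaxed molecules of the two sides at PBE0-D3(BJ)/def2-SVP//B3LYP-D3(BJ)/def2-SVP in the gas phase. Finally, going from B3LYP-D3(BJ)/def2-SVP to PBE0-D3(BJ)/def2-SVP//B3LYP-D3(BJ)/def2-SVP, in electronic energy in the gas phase, moves the barrier, counted from the reactant at its lowest located minimum, by 0.3 kcal/mol, which counts as about the same.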